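`CO[C:6](=[CH2:3])[O:4][CH2:5]/[CH:7]=[CH:1]/C#N`

Student: When somebody quotes a barrier for this rearrangement, what number do I get at each of the levels that were tried?

Tutor: Begin with the bonds. C3-C1 forms and O4-C5 breaks; these are the two events that the drawn structures demand. Look at the reactant `CO[C:6](=[CH2:3])[O:4][CH2:5]/[CH:7]=[CH:1]/C#N`. C6 carries a methoxy group, a double bond to the methylene carbon C3, and the oxygen O4. O4 is joined to C5, C5 to C7, and C7 is doubly bonded to C1, which bears the cyano group. In the product `CO[C:6]([CH2:3][C@H:1](C#N)[CH:7]=[CH2:5])=[O:4]` the cyano-bearing C1 is tied to C3. C3-C6 drops to a single bond, while C6-O4 rises to a double bond, giving a methyl ester. On the allyl side C7-C1 drops to a single bond. C5-C7 rises to a double bond, leaving a vinyl group on C1. At the saddle point the reacting atoms form a ring of six atoms, in the boat shape.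

How high is the barrier, and how much energy does the step set free? One convention comes before any number: what follows is electronic energy at B3LYP-D3(BJ)/def2-SVP in the gas phase wherever nothing else is named, with each barrier counted from the reactant at its lowest located minimum. For the climb the calculation finds a barrier in electronic energy above the reactant at its lowest located minimum at B3LYP-D3(BJ)/def2-SVP in the gas phase that comes to 23.7 kcal/mol. Across the whole step the same geometries yield a reaction energy of -30.4 kcal/mol in electronic energy between the separate, relaxed molecules of the two sides at B3LYP-D3(BJ)/def2-SVP in the gas phase.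

What do the other levels say as single points on those optimised structures? Take the two other basis sets under the same functional as a start. One of them gives a barrier in electronic energy above the reactant at its lowest located minimum at B3LYP-D3(BJ)/6-31G(d)//B3LYP-D3(BJ)/def2-SVP in the gas phase that comes to 22.0 kcal/mol, and in electronic energy in the gas phase, the change from B3LYP-D3(BJ)/def2-SVP to B3LYP-D3(BJ)/6-31G(d)//B3LYP-D3(BJ)/def2-SVP lowers the barrier, counted from the reactant at its lowest located minimum, by 1.8 kcal/mol. The triple-zeta single point has a barrier in electronic energy above the reactant at its lowest located minimum at B3LYP-D3(BJ)/def2-TZVP//B3LYP-D3(BJ)/def2-SVP in the gas phase that comes to 22.0 kcal/mol. Against the geometry's own level, in electronic energy in the gas phase, the change from B3LYP-D3(BJ)/def2-SVP to B3LYP-D3(BJ)/def2-TZVP//B3LYP-D3(BJ)/def2-SVP lowers the barrier, counted from the reactant at its lowest located minimum, by 1.7 kcal/mol.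

Now change the functional and keep the basis set of the geometry. The next single point comes out as a barrier in electronic energy above the reactant at its lowest located minimum at PBE0-D3(BJ)/def2-SVP//B3LYP-D3(BJ)/def2-SVP in the gas phase that comes to 27.1 kcal/mol; in electronic energy in the gas phase, the change from B3LYP-D3(BJ)/def2-SVP to PBE0-D3(BJ)/def2-SVP//B3LYP-D3(BJ)/def2-SVP raises the barrier, counted from the reactant at its lowest located minimum, by 3.4 kcal/mol. After it stands a barrier in electronic energy above the reactant at its lowest located minimum at ωB97X-D/def2-SVP//B3LYP-D3(BJ)/def2-SVP in the gas phase that comes to 30.9 kcal/mol, and here in electronic energy in the gas phase, the change from B3LYP-D3(BJ)/def2-SVP to ωB97X-D/def2-SVP//B3LYP-D3(BJ)/def2-SVP raises the barrier, counted from the reactant at its lowest located minimum, by 7.1 kcal/mol.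

One level remains, with another functional and another basis set at once. Its answer is a barrier in electronic energy above the reactant at its lowest located minimum at M06-2X/6-31G(d)//B3LYP-D3(BJ)/def2-SVP in the gas phase that comes to 30.6 kcal/mol. For the shift, in electronic energy in the gas phase, the change from B3LYP-D3(BJ)/def2-SVP to M06-2X/6-31G(d)//B3LYP-D3(BJ)/def2-SVP raises the barrier, counted from the reactant at its lowest located minimum, by 6.9 kcal/mol.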